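Which bonds change when these two molecules join, and how much energy does it take?

Let us begin at the reactant end of the path, with the structures themselves. The reaction as drawn is `O=C1CC[N+:5](=[CH2:8])[N-:6]1.CN(C)C(=O)C[C:3]#[CH:2]>>CN(C)C(=O)C[C:3]1=[CH:2][N:6]2C(=O)CC[N:5]2[CH2:8]1`. As drawn, from left to right, this step is a 1,3-dipolar cycloaddition of an azomethine imine to an alkyne.

The first molecule is a five-membered ring with a carbonyl group in it. Its two nitrogens are bonded to each other: N5 carries the positive formal charge and a double bond to the outer methylene carbon C8, and N6 carries the negative formal charge and is joined to the carbonyl carbon. Two ring methylene groups link N5 back to that carbonyl carbon. The second molecule is an alkyne. Its C2 bears a hydrogen, and its C3 bears a methylene group that leads on to the dimethylamide group.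

Now compare the two ends as drawn. Two bonds form, C8-C3 and N6-C2. The product holds two five-membered rings that share a nitrogen-nitrogen bond. C8-N5 drops to a single bond, and C3-C2 drops to a double bond. In the product, C8 is bonded to both N5 and C3, C2 keeps its hydrogen, and the dimethylamide side chain stays on C3.

Two conventions are needed for the path. To begin with, unless the sentence names something else, read every energy as electronic energy at B3LYP-D3(BJ)/def2-SVP in the gas phase and every barrier as measured from the complex of the two partners. Alongside that, by bond order is meant the Wiberg bond order in the IAO basis, by charge the IAO charge.

Start with the atom pairs C8 and C3, N6 and C2: once 1% of the stretch of the path in which the bonds change lies behind, the electronic energy at B3LYP-D3(BJ)/def2-SVP in the gas phase has come to 8.4 kcal/mol above the complex of the two partners; C8-C3 measures 2.75 Å (bond order 0.05), N6-C2 measures 2.54 Å (0.06).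

Where does the transition state lie? 39% of the stretch of the path in which the bonds change lies before the transition state. Look at C8-C3 and N6-C2 there: once 39% of the stretch of the path in which the bonds change lies behind, the electronic energy at B3LYP-D3(BJ)/def2-SVP in the gas phase has come to 16.8 kcal/mol above the complex of the two partners; C8-C3 measures 2.22 Å (bond order 0.33), N6-C2 measures 2.19 Å (0.29).

How high is the barrier? The calculation gives a barrier that comes to 16.8 kcal/mol above the complex of the two partners, in electronic energy at B3LYP-D3(BJ)/def2-SVP in the gas phase. Beside it stands a barrier that comes to 19.2 kcal/mol above the complex of the two partners, in electronic energy at ωB97M-V/def2-TZVP//B3LYP-D3(BJ)/def2-SVP in the gas phase.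

How far have the two forming bonds come at the transition state, counted in bond order? At the transition state the two forming bonds stand, on average, at 30% of their change in bond order; under 40% counts as early and over 60% as late, so it is early; the per cent of the stretch measures something else, the place on the way. Along the path the bonds change in one stage.

From the point at 39% of the stretch of the path in which the bonds change, the energy has 65.8 kcal/mol yet to fall to the minimum at the product end of the path. The step has a -49.0 kcal/mol reaction energy between the minima at the two ends of the path, in electronic energy at B3LYP-D3(BJ)/def2-SVP in the gas phase.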